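Where on its path from the reactant side to the product side does the saddle point of the step `O=C/[CH:3]=[CH:10]/Cl.C[C:6](=[O:7])[O:4][OH:5]>>O=C[C@H:3]1[C@H:10](Cl)[O:5]1.C[C:6]([OH:7])=[O:4]` lie, and where does that place it among the steps of its class?

Three bonds have to be made, C3-O5, C10-O5 and H5-O7, and two have to be broken, O5-H5 and O5-O4. As drawn, from left to right, this step is an epoxidation of an alkene by a peracid (the Prilezhaev reaction).

The alkene partner is `O=C/[CH:3]=[CH:10]/Cl`, a chain of three carbon atoms that ends in an aldehyde group at one end and a chlorine atom at the other. C3 and C10 are the two carbons of the double bond. C3 bears one hydrogen and the aldehyde group, whose carbonyl carbon is bonded directly to C3. C10 bears one hydrogen and the chlorine atom. Each of the two alkene carbons therefore carries a single group other than hydrogen, and the two groups are different. The aldehyde group and the carbon-chlorine bond are drawn unchanged on the product side.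

The oxidant is the peracid `C[C:6](=[O:7])[O:4][OH:5]`, peracetic acid. C6 carries a methyl group, a double bond to O7 and a single bond to O4. O4 is joined to O5, and O5 holds H5, so the peroxy chain runs from C6 through O4 and O5 to H5. O5 is the atom that passes to the alkene. It gains bonds to C3 and C10, while its bonds to O4 and H5 are lost. H5 passes to O7, on the same molecule, so C6-O7 drops to a single bond and O4-C6 rises to a double bond. On the alkene side, C3-C10 drops to a single bond.

The two products read directly from these changes. In `O=C[C@H:3]1[C@H:10](Cl)[O:5]1`, C3, C10 and O5 make up a three-membered ring, with the aldehyde group on C3 and the chlorine atom on C10. The other product, `C[C:6]([OH:7])=[O:4]`, is acetic acid, with the former H5 on O7, O4 as its carbonyl oxygen and the methyl group on C6.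

How far a bond has come means the share that it has made of its change in Wiberg bond order between the path's two ends; energies are electronic, at B3LYP-D3(BJ)/def2-SVP, in the gas phase, counted from the complex of the two partners. This step's barrier is 31.5 kcal/mol and its reaction energy -45.7 kcal/mol. The saddle point has C3-O5 at 2.18 Å (bond order 0.27), C10-O5 at 1.83 Å (bond order 0.45), H5-O7 at 1.57 Å (bond order 0.18), O5-H5 at 1.03 Å (bond order 0.67) and O5-O4 at 1.81 Å (bond order 0.53). On the mean the several forming and breaking bonds have come 30% of their way at the saddle point; the 120 steps of its class computed alike show a median of 28%, eight of ten between 23% and 32%: this step lies inside that span. Up to a reaction energy of -52.6 kcal/mol, their median, these steps make up the more downhill half, with saddle points at a median of 27%; the other half at 29%: in this class the bonds have come less far at the saddle points of the more downhill steps; this step is of the less downhill half. Three classes, computed alike and ordered by their median reaction energies, each with that median and, behind it, the median of how far the bonds have come at its saddle points: this step's own class, 120 steps: -52.6 kcal/mol, 28%; 66 steps of the kind a transfer of two hydrogens from formic acid to a carbonyl group, drawn as one step: -17.7 kcal/mol, 42%; 284 steps of the kind a four-electron ring opening of a 1-azetine: -6.2 kcal/mol, 46%. A next step of this step's class has 5 points to allow for around the class's median: eight of ten or more of its steps keep within that; less far the more downhill that next step is.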